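`[H]/N=[C:3]1\[N:7]=[CH:6]C\[C:2]1=N/[H]`

C2-C6 forms in the step `[H]/N=[C:3]1\[N:7]=[CH:6]C\[C:2]1=N/[H]>>[H]/N=[C:2]1\C[CH:6]1[N:7]=[C:3]=N`. C3-C2 breaks in the same step. By its class are meant the steps of two public data sets, computed anew, that share its pattern of bonds formed, broken and changed in order between the same elements. The reactant, `[H]/N=[C:3]1\[N:7]=[CH:6]C\[C:2]1=N/[H]`, is a neutral molecule built on a five-membered ring. Going round that ring, the atoms are C2, C3, N7, C6 and an unlabelled methylene carbon, which is bonded to C6 and to C2. C2 and C3 are neighbours, and each carries an exocyclic imine group: a carbon-nitrogen double bond to a nitrogen that bears one hydrogen. C3 has three neighbours in all: C2, N7 and its exocyclic nitrogen. N7 is the ring nitrogen; it bears no hydrogen and is joined to C3 by a single bond and to C6 by a double bond. C6 bears one hydrogen and is bonded to the methylene carbon. C2 and C6 are unbonded in the reactant; the methylene carbon lies between them on one side of the ring, C3 and N7 on the other. At the saddle point the reacting atoms C2, C3, N7 and C6 form a ring of four atoms. Alongside the bond that forms and the bond that breaks, C3-N7 rises to a double bond and C6-N7 drops to a single bond. The product, `[H]/N=[C:2]1\C[CH:6]1[N:7]=[C:3]=N`, has a new three-membered ring of C2, C6 and the methylene carbon. C2 retains its exocyclic imine group, C6 now bears its hydrogen and N7, and C3, outside the ring, is the centre of a carbodiimide group, doubly bonded to N7 and to a terminal nitrogen that bears one hydrogen. Electronic energies in the gas phase, barriers from the minimum at the reactant end of the path; both levels on geometries from B3LYP-D3(BJ)/def2-SVP. This step's barrier is 94.8 kcal/mol at B3LYP/def2-SVP and 95.2 kcal/mol at B3LYP-D3(BJ)/def2-SVP: it moves by +0.4 kcal/mol. For that change the class's median is -0.6 kcal/mol over 135 steps computed alike; eight of ten lie between -1.4 kcal/mol and +0.3 kcal/mol; this step lies over the upper end of that span. The barrier at B3LYP/def2-SVP with the class's median added came within 0.9 kcal/mol of the barrier at B3LYP-D3(BJ)/def2-SVP in eight of ten or more of these steps: allow for as much on a next step of the class. For this step the sum did not come within the allowance: 94.2 kcal/mol, 1.0 kcal/mol from its barrier at B3LYP-D3(BJ)/def2-SVP; taken as it is, the barrier at B3LYP/def2-SVP misses that at B3LYP-D3(BJ)/def2-SVP by 0.4 kcal/mol; this step is itself among the 135 steps counted.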